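We begin at the reactant end of the path, before any bond has started to change. Put the whole step on the board: `COC(=O)[C:6]1=[C:1](c2ccc(Cl)cc2)[N:4](C)[C:8](=[O:7])[C:5]1=[O:3]>>COC(=O)[C:6](/[C:1](c1ccc(Cl)cc1)=[N:4]/C)=[C:5]=[O:3].[C-:8]#[O+:7]`. The step drawn here, read from left to right, is a loss of carbon monoxide from a pyrrole-2,3-dione to an imidoylketene.

What do you see on the left? You see a five-membered ring of four carbons and one nitrogen, and going round it you meet C6, C1, N4, C8 and C5. C6 and C1 are joined by a double bond. C8 and C5 are neighbouring carbonyl carbons, with O7 on C8 and O3 on C5, so the ring holds a pair of adjacent carbonyl groups. C8 stands between N4 and C5.

What do the reacting atoms carry? C6 bears the methyl ester group. C1 bears a phenyl ring with chlorine at its para position. N4 bears a methyl group. C8 and C5 bear nothing beyond their oxygens and their ring neighbours, and C5 has the ester-bearing C6 next to it.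

And on the right? There are two molecules. One is carbon monoxide, made of C8 and O7. The other is the imidoylketene, an open chain that holds all the remaining atoms of the ring.

Which bonds break? There are two, N4-C8 and C8-C5, and they are the two ring bonds of C8. The ring opens and C8 departs with O7. Does any new bond form between atoms that were apart? None does, as drawn.

So what becomes of the atoms left behind? Follow the chain from the nitrogen. N4-C1 rises to a double bond, and C1 becomes an imine carbon that still bears the chlorophenyl ring, while N4 still bears its methyl group. C6-C1 drops to a single bond. C5-C6 rises to a double bond, and C5 becomes the ketene carbon, standing between C6 and O3. C6 keeps the methyl ester group and is now joined to C1, to C5 and to the ester carbon. In the departing molecule, C8-O7 rises to a triple bond.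

Counted from the minimum at the reactant end of the path, the energies are electronic, at B3LYP-D3(BJ)/def2-SVP in the gas phase; how far a bond has come is measured by the share made of its change in Wiberg bond order from end to end of the path. 45.8 kcal/mol up to the saddle point, +36.2 kcal/mol from end to end of the path. The saddle point has N4-C8 at 2.11 Å (bond order 0.30) and C8-C5 at 2.27 Å (bond order 0.24). 73%: so far, on the mean, the two breaking bonds have come at the saddle point; over 49 steps of the class, computed alike, the median is 75%, and the middle eight tenths run from 71% to 78%: this step lies inside that span. Halved at the median of their reaction energies, +39.7 kcal/mol, these steps show a median of 73% at the saddle points of the less uphill half and of 75% in the other half: in this class the bonds have come less far at the saddle points of the less uphill steps; this step is of the less uphill half. Three classes, computed alike and ordered by their median reaction energies, each with that median and, behind it, the median of how far the bonds have come at its saddle points: an addition of a singlet carbene to an alkyne (a cyclopropene forms), 45 steps: -66.8 kcal/mol, 26%; a 1,3-dipolar cycloaddition of a diazo compound to an alkene, 657 steps: -23.3 kcal/mol, 34%; this step's class, 49 steps: +39.7 kcal/mol, 75%. Eight of ten or more of the steps of this step's class keep within 4 points of its median; allow for as much on a next step of the class; less far the less uphill that next step is. This step's reaction energy is better taken from ωB97M-V/def2-TZVP, which on the same geometries gives +26.5 kcal/mol. At ωB97M-V/def2-TZVP the median reaction energy for this step's class would be about +31 kcal/mol in place of +39.7 kcal/mol. At ωB97M-V/def2-TZVP the median reaction energy for the 1,3-dipolar cycloaddition of a diazo compound to an alkene would be about -31 kcal/mol in place of -23.3 kcal/mol.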